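Start with what sits on the reacting carbons in `C/[CH:7]=[CH:3]/CCC/[CH:5]=[CH:9]/[C:2](C(F)(F)F)=[CH2:1]>>C[C@H:7]1[CH2:1][C:2](C(F)(F)F)=[CH:9][C@@H:5]2CCC[C@@H:3]21`. The step drawn here, read from left to right, is an intramolecular Diels-Alder reaction. The substrate is one open chain with no ring in it, and it carries three carbon-carbon double bonds. At one end of the chain, a methyl group stands on C7. C7 bears one hydrogen and is double-bonded to C3, and this alkene is drawn trans. Three methylene groups link C3 to C5. C5 is double-bonded to C9, again drawn trans, and C9 is joined by a single bond to C2. C2 carries the trifluoromethyl group and is double-bonded to C1, a terminal methylene with two hydrogens. The four carbons C1, C2, C9 and C5 make up the diene, with the trifluoromethyl group on the inner carbon C2. C7 and C3 make up the other alkene. The outer diene carbon C1 has nothing on it but its two hydrogens, while the outer diene carbon C5 bears one hydrogen and the tether of three methylene groups, which runs to C3. Two bonds form: C1-C7 is one new bond and C5-C3 is the other. C2-C9 rises to a double bond. C1-C2 drops to a single bond, C9-C5 drops to a single bond, and C7-C3 drops to a single bond. The product has a new six-membered ring fused to a new five-membered ring, and the two rings share C3 and C5. C2 keeps the trifluoromethyl group on the one remaining alkene, and C3, C5 and C7 are now stereocentres, each with one hydrogen. Barriers from the reactant at its lowest located minimum, in electronic energy, in the gas phase, on geometries optimised at B3LYP-D3(BJ)/def2-SVP. Between M06-2X/def2-TZVP and ωB97M-V/def2-TZVP this step's barrier moves by +0.8 kcal/mol: from 24.7 kcal/mol to 25.5 kcal/mol. Its class, 329 steps computed alike, has a median of +0.2 kcal/mol for that change, with eight of ten from -0.2 kcal/mol to +0.7 kcal/mol: this step lies over the upper end of that span. Between M06-2X/def2-TZVP and ωB97M-V/def2-TZVP the class's median move is small, +0.2 kcal/mol: on a next step of this class computed alike it is the allowance that counts: 0.5 kcal/mol around the barrier at M06-2X/def2-TZVP with the median added, as in eight of ten or more of these steps. This step's own sum, 24.9 kcal/mol, misses its barrier at ωB97M-V/def2-TZVP by 0.6 kcal/mol: more than the allowance.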